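Which bonds have to be made, and which have to be broken, in `CS/[CH:1]=[CH:7]/[CH:2]=[CH2:3].O=C1C[C:9](=[CH2:8])C(=O)O1>>CS[C@@H:1]1[CH:7]=[CH:2][CH2:3][C@:9]2(CC(=O)OC2=O)[CH2:8]1`?

As drawn, from left to right, this step is a Diels-Alder reaction.

Two bonds have to be made: C3-C9 forms at one end of the diene, and C1-C8 forms at the other. No bond has to break, in the sense that no atom leaves its partner. Three drawn double bonds give way instead: C3-C2, C7-C1 and C9-C8 each drops to a single bond, while C2-C7 rises to a double bond.

Now the molecules themselves. The diene `[CH2:3]=[CH:2]/[CH:7]=[CH:1]/SC` is a chain of four carbons, running C1, C7, C2, C3. C3 is its terminal methylene carbon, and C1 carries a methylsulfanyl group through sulfur. Its partner `[CH2:8]=[C:9]1CC(=O)OC1=O` is a five-membered cyclic anhydride. Its ring carbon C9 stands next to a carbonyl carbon and a ring methylene, and it bears the exocyclic methylene carbon C8. The product `CS[C@@H:1]1[CH:7]=[CH:2][CH2:3][C@:9]2(CC(=O)OC2=O)[CH2:8]1` is a spiro compound, with a new six-membered carbocycle made up of C1, C7, C2, C3, C9 and C8. That carbocycle shares C9 with the anhydride ring, and C9 has four carbon neighbours. C1 keeps the methylsulfanyl group and is a stereocentre, as is C9.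

Electronic energies in the gas phase are used throughout; a reaction energy is the difference between the separate, relaxed molecules of the two sides; the geometries come from B3LYP-D3(BJ)/def2-SVP and stay the same at both levels.

At B3LYP/def2-SVP this step's reaction energy is -33.0 kcal/mol; at B3LYP-D3(BJ)/def2-SVP it is -44.6 kcal/mol: the reaction energy shifts by -11.6 kcal/mol.

In this class, with 4,069 steps counted, the median shift is -9.3 kcal/mol and eight of ten fall between -11.3 kcal/mol and -7.7 kcal/mol; among those counted, this step lies under that span.

On a further step of the class, the estimate of the reaction energy at B3LYP-D3(BJ)/def2-SVP is the value at B3LYP/def2-SVP less 9.3 kcal/mol, usually to within 2.0 kcal/mol (how far the span above reaches from its median); that margin is on the change of level alone.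

For this step the rule yields -33.0 kcal/mol less 9.3 kcal/mol, that is -42.3 kcal/mol, against -44.6 kcal/mol at B3LYP-D3(BJ)/def2-SVP, 2.3 kcal/mol away, outside the margin.

How often such an estimate holds was counted on some computed cases of the class; for further cases it may hold less often.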